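I begin with what is drawn: `C=C1C[C@]23C[C@@]1([OH:2])CC[C@H]2[C@@]12C=CC(=O)[C@@](C)(C(=O)O1)[C@H]2[C@@H]3C(=O)OC.CN(C)c1cc[n+:1]([C:5](C)=O)cc1.CC(=O)[O-:8]>>C=C1C[C@]23C[C@@]1([O:2][C:5](C)=O)CC[C@H]2[C@@]12C=CC(=O)[C@@](C)(C(=O)O1)[C@H]2[C@@H]3C(=O)OC.CC(=O)[OH:8].CN(C)c1cc[n:1]cc1`. On the left, O2 is a tertiary hydroxyl oxygen and carries H2. C5 is the acetyl carbon, bonded to N1 of the positively charged pyridinium ring. O8 is the anionic oxygen of the acetate. On the right, O2 bears the acetyl group, the former H2 sits on O8 in acetic acid, and N1 is a neutral pyridine nitrogen. So O2-C5 and H2-O8 form, while C5-N1 and O2-H2 break. The rest of the substrate stays as drawn.

As drawn, the step is an acyl transfer from an acyl pyridinium ion to an alcohol, with a carboxylate taking the proton.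

I go through the forecast before any number. The forecaster was given the drawings, the changing bonds, the method and the questions, but no number. The forecaster judged the acetyl pyridinium to be a very strong electrophile. It reasoned that the barrier would also have to pay for separating the acetate from the cationic ring. The forecaster thought that a tertiary alcohol at a bridgehead would make the approach to C5 harder and add to the barrier. It argued that the strong basicity of acetate in the gas phase should offset some of that. The forecaster expected O2-C5 in the transition state to be well formed but long. It expected the proton to be shared but closer to O2. Acetate should be pulling on that proton, and O2-H2 should be stretched well beyond a normal hydroxyl bond.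

Now I turn to the calculation. The neural network potential OrbMol v2 gave geometries and energies. The potential mimics ωB97M-V/def2-TZVPD. A small network trained on like steps at the potential's target DFT level corrected each electronic energy. For the energies, numbers mean gas-phase electronic energy, counted from the minimum at the start of the path; at the start of the path the molecules form a single complex.

I commit to the height of the step: it has a 12.1 kcal/mol barrier. The blind forecast of 13.0 kcal/mol for the barrier turned out 0.9 kcal/mol too high. I also note a reaction energy of -11.8 kcal/mol between the minima at either end, the products staying together as one complex. The barrier is counted from one conformer and arrangement of the partners, and a lower one may exist.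

Now the bonds. The Wiberg bond orders come from GFN2-xTB.

I take the bond to the ring. The calculation finds C5-N1 measuring 1.47 Å at the path's reactant end. Against it stands a C5-N1 distance of 1.54 Å at the transition state, along with C5-N1 with a bond order of 0.81.

Next, the acetate oxygen. I find H2-O8 at 1.17 Å in the transition state, with H2-O8 with a bond order of 0.47. Beyond that comes an H2-O8 distance of 0.98 Å at the path's end.

Then the new ester bond. I note O2-C5 measuring 1.37 Å at the product end of the path. Beside it stand O2-C5 with a bond order of 0.35 in the transition state and an O2-C5 distance of 1.93 Å at the saddle point. The forecast of 1.75 Å for O2-C5 came out 0.18 Å too short.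

One bond remains, the hydroxyl bond. Here I have an O2-H2 distance of 1.01 Å in the path's first minimum. Then come O2-H2 with a bond order of 0.36 at the transition state and an O2-H2 distance of 1.24 Å at the saddle point. The forecast of 1.18 Å for O2-H2 turned out 0.06 Å too short. The guess that the proton would be closer to O2 did not hold: at the saddle point it is closer to O8. Zero-point energy is missing from the electronic energies, while a hydrogen moves in this step. The path ends with the pyridine off the carbon, and a shallow adduct in between cannot be ruled out at the reference level.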